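`F[C:6][F:2].CC[C:4]#[C:3]C(=O)C(F)(F)F`

Step to work through. C4 carries an ethyl group, C3 carries a trifluoroacetyl group, and these two carbons share the triple bond. Their partner is a carbene carbon, C6, with two fluorines on it, F2 among them. As drawn: `F[C:6][F:2].CC[C:4]#[C:3]C(=O)C(F)(F)F>>CC[C:4]1=[C:3](C(=O)C(F)(F)F)[C@:6]1(F)[F:2]`. C6-C4 forms, C6-C3 forms, and C4-C3 drops to a double bond. The step drawn here, read from left to right, is an addition of a singlet carbene to an alkyne (a cyclopropene forms).

How high should the climb be from the structures alone? The forecaster reasoned that the two fluorines would donate into the empty carbene orbital and leave a tame carbene that demands a genuine barrier. It reasoned that the trifluoroacetyl group would pull density out of the triple bond, and that this would raise the barrier above that of a simple dialkyl alkyne. For the whole step the forecaster reasoned that two new carbon-carbon bonds would outweigh the pi bond consumed. Three costs should eat into that gain: the stabilization the carbene gives up, the price of a cyclopropene ring, and the conjugation lost between triple bond and carbonyl, though the forecaster was mistaken about the last, since the remaining C4-C3 double bond stays conjugated with the carbonyl. The step should still run clearly downhill.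

First the height of the saddle point. What follows is electronic energy at ωB97M-V/def2-TZVP on geometries from B3LYP-D3(BJ)/def2-SVP in the gas phase wherever nothing else is named, with each barrier counted from the separated molecules. The saddle point carries a 9.1 kcal/mol barrier in electronic energy above the separated molecules at ωB97M-V/def2-TZVP//B3LYP-D3(BJ)/def2-SVP in the gas phase. The blind forecast of 13.0 kcal/mol for the barrier in electronic energy above the separated molecules at ωB97M-V/def2-TZVP//B3LYP-D3(BJ)/def2-SVP in the gas phase came out 3.9 kcal/mol too high.

Now up the ladder of energies. Counting zero-point energy, the step shows a 10.2 kcal/mol barrier in electronic energy with zero-point energy above the separated molecules at ωB97M-V/def2-TZVP//B3LYP-D3(BJ)/def2-SVP in the gas phase. In enthalpy it has a 9.7 kcal/mol barrier in enthalpy above the separated molecules at ωB97M-V/def2-TZVP//B3LYP-D3(BJ)/def2-SVP in the gas phase. The free energy of activation is the gap in Gibbs free energy between the saddle point and the starting state at a given temperature and standard state, the quantity that enters the rate of a step. The harmonic version shows a 21.5 kcal/mol barrier in free energy (harmonic, 1 atm) above the separated molecules at ωB97M-V/def2-TZVP//B3LYP-D3(BJ)/def2-SVP in the gas phase. Its companion for the other standard state shows a 19.6 kcal/mol barrier in free energy (harmonic, 1 M) above the separated molecules at ωB97M-V/def2-TZVP//B3LYP-D3(BJ)/def2-SVP in the gas phase. The low modes come next, and Grimme's treatment gives a 22.3 kcal/mol barrier in free energy (low modes after Grimme, 1 atm) above the separated molecules at ωB97M-V/def2-TZVP//B3LYP-D3(BJ)/def2-SVP in the gas phase. The same treatment on the molar standard state gives a 20.4 kcal/mol barrier in free energy (low modes after Grimme, 1 M) above the separated molecules at ωB97M-V/def2-TZVP//B3LYP-D3(BJ)/def2-SVP in the gas phase.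

Next question: from where does the count start? A second zero gives the step a 12.2 kcal/mol barrier in electronic energy above the complex of the two partners at ωB97M-V/def2-TZVP//B3LYP-D3(BJ)/def2-SVP in the gas phase. With Grimme's low modes the same zero gives a 13.9 kcal/mol barrier in free energy (low modes after Grimme, 1 atm) above the complex of the two partners at ωB97M-V/def2-TZVP//B3LYP-D3(BJ)/def2-SVP in the gas phase. One more look at the two zeros, this time with the geometry method. Counted from the complex of the two partners the barrier in electronic energy at B3LYP-D3(BJ)/def2-SVP in the gas phase is 5.1 kcal/mol higher than counted from the separated molecules. Keep basis-set superposition in mind: with a double-zeta basis, partners that sit close use each other's basis functions, so the complex and the saddle point both come out a few kcal/mol too low relative to the separated molecules.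

Where does the step lead? The step has a reaction energy of -48.7 kcal/mol in electronic energy between the separate, relaxed molecules of the two sides at ωB97M-V/def2-TZVP//B3LYP-D3(BJ)/def2-SVP in the gas phase. The blind forecast of -32.0 kcal/mol for the reaction energy in electronic energy between the separate, relaxed molecules of the two sides at ωB97M-V/def2-TZVP//B3LYP-D3(BJ)/def2-SVP in the gas phase came out 16.7 kcal/mol too high. The path has a reaction energy of -45.2 kcal/mol in electronic energy between the minima at the two ends of the path at ωB97M-V/def2-TZVP//B3LYP-D3(BJ)/def2-SVP in the gas phase. The same path shows a reaction energy of -49.0 kcal/mol in electronic energy between the minima at the two ends of the path at B3LYP-D3(BJ)/def2-SVP in the gas phase.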